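`c1ccc([C:1]#[N+:2][S-:4])cc1.FC(F)(F)C[C:7]#[CH:9]>>FC(F)(F)C[c:7]1[c:1](-c2ccccc2)[n:2][s:4][cH:9]1`

`c1ccc([C:1]#[N+:2][S-:4])cc1.CCOC(=O)C[C:7]#[CH:9]>>CCOC(=O)C[c:7]1[c:1](-c2ccccc2)[n:2][s:4][cH:9]1`

Taken from left to right as drawn, each of the two reactions is a 1,3-dipolar cycloaddition of a nitrile sulfide to an alkyne.

One group separates the two reactions: the trifluoromethyl group of the trifluoromethyl member stands in the place of the ethoxycarbonyl group of the ethoxycarbonyl member. In both members the left-hand side holds two molecules. One is the same in each: a nitrile sulfide with a phenyl ring on C1, a triple bond C1-N2 and a terminal sulfur, S4, bound to N2; N2 bears a formal positive charge and S4 a formal negative one. The other is a terminal alkyne with its triple bond C7-C9, a hydrogen on C9 and a methylene carbon on C7. The right-hand side holds one molecule, a five-membered ring of C1, N2, S4, C9 and C7, uncharged as drawn. Two bonds form, C1-C7 and S4-C9, and these close the ring. No bond breaks as drawn; what is gone is the triple bond between C1 and N2 and the triple bond between C7 and C9, each of these atom pairs being a ring bond on the right-hand side. The changed group is bound to the methylene carbon in each member. On the left-hand side that methylene carbon links it to the alkyne carbon C7, and on the right-hand side to the ring atom C7. The group stands on no atom whose bonds change and next to none: one methylene carbon lies between it and C7.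

The four numbers rest on the structures optimised at B3LYP-D3(BJ)/def2-SVP; two reaction energies within 1.0 kcal/mol of each other are too close to call; otherwise the more negative one is named as the lower; gas phase and electronic energy are common to the four reaction energies; right-hand side less left-hand side, taken between the separate, relaxed molecules of the two sides: that is either member's reaction energy.

At B3LYP/def2-SVP the trifluoromethyl member shows a reaction energy of -71.4 kcal/mol, the ethoxycarbonyl member one of -68.4 kcal/mol; the two differ by 3.0 kcal/mol, with the trifluoromethyl member the lower.

Taken at B3LYP-D3(BJ)/def2-SVP, the reaction energy is -80.6 kcal/mol in the trifluoromethyl member's case and -81.0 kcal/mol in the ethoxycarbonyl member's; with a difference of 0.4 kcal/mol no lower member is named.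

On paper, the ethoxycarbonyl member's reaction forwards and the trifluoromethyl member's backwards add up to an exchange, whose energy is the ethoxycarbonyl member's reaction energy less the trifluoromethyl member's.

From B3LYP/def2-SVP to B3LYP-D3(BJ)/def2-SVP, -9.2 kcal/mol is the shift of the trifluoromethyl member's reaction energy and -12.6 kcal/mol that of the ethoxycarbonyl member's; that takes the difference from +3.0 kcal/mol to -0.4 kcal/mol: a change of 3.4 kcal/mol.

From 325 reactions of this class 434 pairs were formed and counted: one reaction energy shifts by 8.4 kcal/mol and a pair's difference by 0.3 kcal/mol (median sizes); in eight pairs out of ten the difference changes by 0.9 kcal/mol at most; a lower member can be named at B3LYP/def2-SVP in 262 pairs: at B3LYP-D3(BJ)/def2-SVP the same member is lower in 212, the other in none, and the call is too close in 50; the pairs counted for the class include this pair.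

Looking ahead to the next pair of this class, the difference at B3LYP-D3(BJ)/def2-SVP can be put equal to the one at B3LYP/def2-SVP, a rule that is off by 0.9 kcal/mol or less eight times out of ten; the ranking is kept in 212 of 262 ranked pairs; for a single reaction energy the median shift is 8.4 kcal/mol: at least twice a difference's 0.3 kcal/mol; whether either level is right in itself, these counts do not say.

Held against that rule, this pair's difference changes by 3.4 kcal/mol, outside the rule's 0.9 kcal/mol; at B3LYP/def2-SVP the lower reaction energy belongs to the trifluoromethyl member; at B3LYP-D3(BJ)/def2-SVP the call is too close.

How often such an estimate holds was counted on some computed cases of the class; for further cases it may hold less often.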